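I start with the neighbours of the bond that moves. `c1(o[n:9][c:6](-[c:4]2[c:2](ccc[c:3]2[C:1]([F:5])(F)F)[Cl:10])[c:8]1[CH2:7]Nc1ccc(c(F)c1)C(=O)O)-c1cc[nH]c1` Around C6-C4, C2 bears a chlorine, C3 bears a trifluoromethyl group, C8 bears a methylene carbon and N9 is bare. C6-C4 joins a benzene ring to a five-membered ring with an oxygen bonded to N9. The step is the passage of two joined aromatic rings through a common plane. I follow one route here. Both geometries and energies were taken from a neural network potential, OrbMol v2.

The forecaster reasoned from the drawing alone. The benzene ring was filled at both positions flanking the bond, which suggested a start close to perpendicular, with the chlorine and the trifluoromethyl group above and below the five-membered ring. Conjugation across the bond seemed worth little against the cost of flattening, while the asymmetric surroundings and weak contacts with the side chain pointed to a small departure from a right angle. The flat form in question looked like the harder passage, with the trifluoromethyl group forced past the substituted C8 and its methylene carbon, a severe clash only somewhat relieved by the wide exterior angles of the five-membered ring. On the other edge the chlorine faced N9, which carried only a lone pair, and that contact seemed modest in size with some electrostatic repulsion added. Relief appeared available through bent exocyclic bonds, splayed groups, a turning trifluoromethyl group and a side chain swinging aside, which put the relaxed path well below a rigid estimate. The barrier still looked high to the forecaster.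

Now the calculation. At the saddle point C8 faces C3 and N9 faces C2. A second flat form, C8 beside C2, was left out. Then I turn to the geometry. The twist of one ring against the other is about 90° in the first minimum, 11° at the transition state and about 75° in the second minimum. For the twist at the start the guess was 82°, about 8° too narrow. I look at both edges. On the edge where C8 faces C3, the closest contact at the saddle point is H7···F5 at 2.01 Å. At the saddle point, where N9 meets C2, N9···Cl10 is down to 2.71 Å. At the saddle point C6-C4 comes to 1.51 Å; it is 1.48 Å in the first minimum and 1.48 Å in the second minimum. C3-C1 turns as well on the way. The torsion angle C4-C3-C1-F5 measures -96° at the saddle point.

Energies now. The potential approximates ωB97M-V in def2-TZVPD. I need one reference. Gas-phase electronic energy is meant, measured from the first minimum, unless said otherwise. The path carries a 28.2 kcal/mol barrier in electronic energy. The path began from a single initial conformer. The guess for the barrier in electronic energy, 28.0 kcal/mol, ended up 0.2 kcal/mol too low. I also find a free energy barrier of 29.7 kcal/mol at 298 K (low modes after Grimme). The end lies at 0.4 kcal/mol in electronic energy against the start, which counts as level. The free energy of the step at 298 K comes to 0.7 kcal/mol.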